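`CN(C)C(C)(C)[C:4](N)=[O:2].[H][H]`

The bonds of this step change in a ring of four reacting atoms at the saddle point, C4, O2, Ha and Hb, and the reaction as drawn is `CN(C)C(C)(C)[C:4](N)=[O:2].[H][H]>>CN(C)C(C)(C)[CH:4](N)[OH:2]`. A class here gathers steps in which the same bonds change; in this step a carbon-hydrogen bond forms, a hydrogen-oxygen bond forms, a hydrogen-hydrogen bond breaks and a carbon-oxygen double bond becomes a single bond; its fellow members are steps that start from two molecules, from a public data set, recomputed here. For the class it counts which bonds change and which of them share an atom, nothing else in the molecules; no member has more than 9 non-hydrogen atoms. One molecule is a primary amide. Its carbonyl carbon, C4, has three neighbours: O2 through a double bond, the nitrogen of an amino group, and a quaternary carbon. That quaternary carbon bears two methyl groups and a dimethylamino group, which puts the dimethylamino nitrogen one carbon away from C4. O2 has C4 as its one neighbour. The other molecule is dihydrogen, the atoms Ha and Hb joined to each other, with no substituent on either. The two atoms of the amide that take up new bonds are the two ends of the carbonyl group. Ha-Hb breaks. C4-Hb forms at the carbon end, O2-Ha forms at the oxygen end, and C4-O2 drops to a single bond. The product is one molecule with a new hydroxyl group at O2, and C4 now bears four single bonds: to Hb, to O2, to the amino nitrogen and to the quaternary carbon. One level throughout, B3LYP-D3(BJ)/def2-SVP, gas phase, geometries and harmonic frequencies included; in this class two molecules meet at the saddle point; each barrier is taken from the separated molecules. The zero-point energy is the vibrational energy left at absolute zero; the saddle point's share less the starting point's is added to the electronic barrier. A correction of +1.5 kcal/mol leads from this step's barrier of 68.8 kcal/mol in electronic energy to 70.3 kcal/mol with zero-point energy. Four in five of 44 counted steps of the class show a correction from +1.1 kcal/mol to +3.0 kcal/mol, median +1.8 kcal/mol; this step's correction lies inside that range. On a further step of the class add 1.8 kcal/mol to the electronic barrier and keep a margin of 1.2 kcal/mol: that held in at least four of five counted steps. 68.8 kcal/mol plus 1.8 kcal/mol makes 70.6 kcal/mol; computed: 70.3 kcal/mol; the gap, 0.3 kcal/mol, lies inside the margin.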